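`C[C@H:3](c1ccco1)[c:1]1[n:4][o:9][c:6](=O)[o:5]1`

Start with the bonds C3-N4, C3-C1, N4-O9 and C6-O5, and find each of them in the reaction as drawn: `C[C@H:3](c1ccco1)[c:1]1[n:4][o:9][c:6](=O)[o:5]1>>C[C@H:3](c1ccco1)[N:4]=[C:1]=[O:5].O=[C:6]=[O:9]`. As drawn, from left to right, this step is a loss of carbon dioxide from a dioxazolone to an isocyanate (the Lossen type). What is the molecule on the left? It is a five-membered ring of C1, N4, O9, C6 and O5, with a carbonyl oxygen on C6 and a side chain on C1 through C3. What does C3 carry? You find a methyl group, a hydrogen and a furan ring, joined at the ring carbon next to the furan oxygen. On the right you have two molecules. One is the isocyanate, with C3 on N4 and a chain of double bonds through N4, C1 and O5. The other is carbon dioxide, made of C6, O9 and the carbonyl oxygen. Which bond is new? C3-N4 forms. Which bonds are gone? C3-C1 breaks, and C3 passes from C1 to N4. N4-O9 breaks and C6-O5 breaks, and the ring opens into the two molecules. C1-O5 rises to a double bond, and O9-C6 rises to a double bond. Where does that leave C1? It ends with two partners, N4 and O5.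

The geometries come from B3LYP-D3(BJ)/def2-SVP and stay the same at both levels; the comparison is of electronic energies in the gas phase; a reaction energy is the difference between the separate, relaxed molecules of the two sides. At B3LYP-D3(BJ)/def2-SVP this step's reaction energy is -40.7 kcal/mol; at ωB97M-V/def2-TZVP it is -37.7 kcal/mol, a shift of +3.0 kcal/mol. Over 256 counted steps of this class, the same change of level shifts the reaction energy by +3.1 kcal/mol in the median, by +2.8 kcal/mol to +3.5 kcal/mol in eight of ten; this step, one of those counted, lies inside that span. For a further step in this class, add 3.1 kcal/mol to its reaction energy at B3LYP-D3(BJ)/def2-SVP to estimate the one at ωB97M-V/def2-TZVP, with a margin of 0.4 kcal/mol, as far as that span reaches from the median; it is the shift's spread that the margin measures: how near either level comes to the true value is another matter. For this step the rule yields -40.7 kcal/mol plus 3.1 kcal/mol, that is -37.6 kcal/mol; at ωB97M-V/def2-TZVP the calculation gives -37.7 kcal/mol; the difference, 0.1 kcal/mol, is inside the margin.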